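`C[C:6]1=[CH:8][CH:5]=[C:4](c2c(F)c(F)c(F)c(F)c2F)[CH2:10][S:9](=O)(=O)[CH2:2]1`

C10-S9 and C2-S9 are the bonds that have to be broken in `C[C:6]1=[CH:8][CH:5]=[C:4](c2c(F)c(F)c(F)c(F)c2F)[CH2:10][S:9](=O)(=O)[CH2:2]1>>C[C:6](/[CH:8]=[CH:5]\[C:4](c1c(F)c(F)c(F)c(F)c1F)=[CH2:10])=[CH2:2].O=[S:9]=O`, and between atoms that stand apart in the reactant none has to be made.

As drawn, from left to right, this step is a cheletropic loss of sulfur dioxide from a 2,7-dihydrothiepine 1,1-dioxide to a hexa-1,3,5-triene whose middle double bond is cis along the chain.

What is the reactant? It is a seven-membered ring of six carbons and one sulfur, and the sulfur, S9, is the centre of a sulfone: it carries two oxygens and is bonded to the ring carbons C2 and C10. The ring holds a conjugated diene, with its double bonds at C6-C8 and C4-C5.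

What sits at the reacting atoms? C2 and C10 are methylene carbons. C6 bears a methyl group, C4 bears a pentafluorophenyl group, and C5 and C8 carry one hydrogen each.

Which carbon-carbon bonds change once S9 is gone from the frame? C10-C4 rises to a double bond, C6-C2 rises to a double bond, and C5-C8 rises to a double bond. C4-C5 and C8-C6 each drop to a single bond.

What is new in the products? The ring is gone, and an open chain of six carbons takes its place, with three double bonds in a row. C2 and C10 are now its terminal methylene ends, each bonded to one carbon and two hydrogens. S9 now bears its two oxygens alone, as sulfur dioxide.

In this class one molecule passes through the saddle point; level, geometries and harmonic frequencies: B3LYP-D3(BJ)/def2-SVP; an ideal gas, 298.15 K, 1 atm; barriers count from the reactant at its lowest located minimum. To reach a free energy of activation the electronic barrier is corrected for zero-point energy, for thermal enthalpy and, through minus the temperature times its change, for entropy. In free energy the barrier of this step reads 18.5 kcal/mol, in electronic energy 21.9 kcal/mol: they differ by the correction, -3.4 kcal/mol. One molecule keeps its translation and nearly all its rotation: the entropy term alone comes to -1.2 kcal/mol. 109 of this class's steps give a median correction of -4.0 kcal/mol; their middle four fifths span -4.7 kcal/mol to -3.1 kcal/mol; the step told here lies inside that range. An estimate for a further step of the class: its electronic barrier with 4.0 kcal/mol taken off, give or take 0.9 kcal/mol; at least four counted steps in five bear that out. Here: 21.9 kcal/mol less 4.0 kcal/mol leaves 17.9 kcal/mol, against 18.5 kcal/mol computed: 0.6 kcal/mol apart, inside the margin. This step's electronic barrier is better taken from ωB97M-V/def2-TZVP, which on the same geometries gives 38.3 kcal/mol.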